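`CC(C)/[CH:2]=[S+:1]/[O-:7].c1csc([CH:9]=[CH2:4])c1`

Start with the ring of five atoms in which the bonds change: S1, C2, C4, C9 and O7. Keep those atoms in view as you read the step as drawn: `CC(C)/[CH:2]=[S+:1]/[O-:7].c1csc([CH:9]=[CH2:4])c1>>CC(C)[C@H:2]1[S:1][O:7][C@H:9](c2cccs2)[CH2:4]1`. As drawn, from left to right, this step is a 1,3-dipolar cycloaddition of a sulfine (a thiocarbonyl oxide) to an alkene.

Follow the labels across the arrow, and you find each atom of the ring on both sides. On the left, S1 carries the formal positive charge and O7 the formal negative charge. S1 is double-bonded to C2, and C2 bears the isopropyl group. Also on the left, C9 and C4 are the two carbons of the alkene: C9 bears the thiophene ring, and C4 is a methylene end. Now walk round the ring in the product. From S1 you go to O7, then to C9, then to C4, then to C2, and from C2 back to S1. In the product, neither S1 nor O7 carries a formal charge. You can read the changes off the drawing: C2-C4 forms and O7-C9 forms. C2-S1 drops to a single bond, and C4-C9 drops to a single bond. S1-O7 stands in the ring on both sides of the arrow.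

All of this you can see for yourself. For the rest you need the calculation, and two conventions go with it. The level is B3LYP-D3(BJ)/def2-SVP in the gas phase and the energies are given in electronic energy, unless something else is named; a barrier is counted from the complex of the two partners. The transition state computed for this step is the exo one; the endo one lies lower in energy. By bond order is meant the Wiberg bond order in the IAO basis, by charge the IAO charge.

Keep your eye on two pairs of atoms, C2 with C4 and O7 with C9. At 24% of the stretch of the path in which the bonds change the electronic energy at B3LYP-D3(BJ)/def2-SVP in the gas phase is 13.3 kcal/mol above the complex of the two partners, with C2-C4 at 2.31 Å (bond order 0.23), O7-C9 at 2.58 Å (0.11).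

Where does the transition state lie? The transition state lies at 37% of the stretch of the path in which the bonds change. How high is that barrier? The calculation finds a 15.0 kcal/mol barrier in electronic energy above the complex of the two partners at B3LYP-D3(BJ)/def2-SVP in the gas phase. Right beside it stands a 23.7 kcal/mol barrier in electronic energy above the complex of the two partners at ωB97M-V/def2-TZVP//B3LYP-D3(BJ)/def2-SVP in the gas phase.

How far have the bond changes come by then? Judged by how far the bond changes have come at the transition state, 34% on average (under 40% early, over 60% late), the transition state is early; the per cent of the stretch says where it lies on the way, which is another measure. Which of the two new bonds has come further there? At the transition state, C2-C4 is further along than O7-C9. And do the two new bonds change together or one after the other? Along the path C2-C4 changes before O7-C9. In the calculation, C2-C4 reaches half of its change at 39% of the stretch of the path in which the bonds change, and O7-C9 reaches half of its change at 69% of that stretch. The path has a single stage.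

Look again at O7 and C9, with C2 and C4 beside them. At 75% of the stretch of the path in which the bonds change the electronic energy at B3LYP-D3(BJ)/def2-SVP in the gas phase is 1.2 kcal/mol below the complex of the two partners, with C2-C4 at 1.58 Å (bond order 0.94), O7-C9 at 2.06 Å (0.54). At 75% of that stretch the path is not yet at its end: the energy there lies 30.3 kcal/mol above the minimum at the product end of the path. The calculation gives a reaction energy in electronic energy between the minima at the two ends of the path at B3LYP-D3(BJ)/def2-SVP in the gas phase that comes to -31.5 kcal/mol. The def2-SVP basis is too small for the bonds of oxidised sulfur. B3LYP-D3(BJ)/def2-SVP puts this step's reaction energy too low: on the same geometries ωB97M-V/def2-TZVP gives -27.1 kcal/mol.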